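In the aldehyde `[H]/N=[CH:1]/[CH:6](C)[CH:4]=[O:8]`, C6 bears a methyl group and one hydrogen and stands between two carbons: C4, the aldehyde carbon, double-bonded to O8 and bearing one hydrogen, and C1, the imine carbon, which also bears one hydrogen and is double-bonded to a nitrogen that carries a hydrogen of its own. The partner is methanol, `C[OH:2]`, in which O2 carries a methyl group and H2. The step as drawn is `[H]/N=[CH:1]/[CH:6](C)[CH:4]=[O:8].C[OH:2]>>[H]/N=[CH:1]/[CH:4]([OH:8])[CH:6](C)[O:2]C`. A class here gathers steps in which the same bonds change; in this step a carbon-carbon bond forms, a carbon-oxygen bond forms, a hydrogen-oxygen bond forms, a carbon-carbon bond breaks, a hydrogen-oxygen bond breaks and a carbon-oxygen double bond becomes a single bond; its fellow members are steps that start from two molecules, from a public data set, recomputed here. For the class it counts which bonds change and which of them share an atom, nothing else in the molecules; no member has more than 10 non-hydrogen atoms. C4 and C1 are linked in the aldehyde only through C6. In the skeleton of the aldehyde, C6-C1 breaks and C4-C1 forms. In methanol, O2-H2 breaks and C6-O2 forms. At the aldehyde oxygen, O8-H2 forms and C4-O8 drops to a single bond. At the saddle point the reacting atoms form a ring of six atoms. The product `[H]/N=[CH:1]/[CH:4]([OH:8])[CH:6](C)[O:2]C` has a hydroxyl group on C4, which also bears the imine carbon C1, and a methoxy group on C6, next to the methyl group. The two barriers are taken from the separated molecules; one level serves throughout, B3LYP-D3(BJ)/def2-SVP, for geometries and harmonic frequencies too; free energies are for ideal gases at 1 atm each, 298.15 K; in this class two molecules meet at the saddle point. A Gibbs free energy of activation adds to the electronic barrier the changes in zero-point energy, thermal enthalpy and, times minus the temperature, entropy. This step has an electronic barrier of 59.2 kcal/mol; in free energy it stands at 69.8 kcal/mol: a correction of +10.6 kcal/mol. By itself the entropy term is +12.1 kcal/mol: two molecules that moved freely are one unit at the saddle point, and that motion is now vibration. +10.9 kcal/mol is the median correction over 33 of the class's steps, and +9.7 kcal/mol to +11.7 kcal/mol holds four in five of them; the step told here lies inside that range. For a further step of the class: its electronic barrier plus 10.9 kcal/mol, margin 1.2 kcal/mol: enough in at least four of five counted steps. 59.2 kcal/mol plus 10.9 kcal/mol makes 70.1 kcal/mol; computed: 69.8 kcal/mol; the gap, 0.3 kcal/mol, lies inside the margin.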